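Structures first: `COCc1ccc[n:8]c1.C=C[CH2:9][Cl:4]>>C=C[CH2:9][n+:8]1cccc(COC)c1.[Cl-:4]`.

The forecaster pictured a backside attack of N8 on C9, and it reasoned that two neutral molecules would turn into an ion pair.

As drawn, from left to right, this step is a Menshutkin-type alkylation of an azine at nitrogen by an alkyl halide.

Partner A is `COCc1ccc[n:8]c1`, which bears N8, and partner B is `C=C[CH2:9][Cl:4]`, which bears Cl4 and C9.

I read the drawing myself before going on. Partner A is a ring of six atoms with N8 in it. A methoxymethyl group sits meta to N8. In partner B, C9 is a methylene carbon that bears Cl4 and a vinyl group. N8-C9 forms. C9-Cl4 breaks. That fixes what I have to follow.

Now the forecaster's reasoning, step by step. The forecaster thought the vinyl group next to C9 mattered most. It reasoned that conjugation would stabilise the transition state and lower the barrier against a simple primary alkyl chloride. The forecaster judged the ether oxygen to be weakly withdrawing, and it reasoned that the meta position would only slightly dampen the nitrogen lone pair. Chloride should be a weaker leaving group than the heavier halides, and that should keep the barrier from dropping much further. The forecaster expected charge separation to grow along the path, and it reasoned that the polar medium would stabilise the developing ion pair. The forecaster concluded with a single figure for the barrier above the complex.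

The geometry came next in that reasoning. The forecaster pictured C9-Cl4 stretched well beyond its resting length, and it pictured N8-C9 still long. The forecaster argued that allylic stabilisation would keep the forming bond from having to be short. It concluded that the transition state would be central.

I turn to the calculation now, one bond at a time. The breaking bond opens the path with C9-Cl4 measuring 1.85 Å at the reactant end of the path, and the saddle point has C9-Cl4 measuring 2.37 Å at the transition state. The forecast of 2.40 Å for C9-Cl4 came out 0.03 Å too long, which counts as a hit.

The forming bond is my next stop. The optimised saddle point shows N8-C9 measuring 2.31 Å. On this distance, the forecast of 2.10 Å for N8-C9 came out 0.21 Å too short. The finished bond has N8-C9 measuring 1.49 Å at the product end of the path.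

Now the height of the climb. Barriers are counted from the complex of the two partners; the geometries were optimised in that medium too; unless something else is named they are given in electronic energy, in a conductor-like polarizable continuum model of acetonitrile, at B3LYP-D3(BJ)/ma-def2-SVP (with p functions on hydrogen). The calculation gives a 12.2 kcal/mol barrier in electronic energy above the complex of the two partners at B3LYP-D3(BJ)/ma-def2-SVP (with p functions on hydrogen) in a conductor-like polarizable continuum model of acetonitrile. The blind forecast of 20.5 kcal/mol for the barrier in electronic energy above the complex of the two partners at B3LYP-D3(BJ)/ma-def2-SVP (with p functions on hydrogen) in a conductor-like polarizable continuum model of acetonitrile came out 8.3 kcal/mol too high.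

What does each partner pay at the top? The electronic distortion energy of partner A at B3LYP-D3(BJ)/ma-def2-SVP (with p functions on hydrogen) in a conductor-like polarizable continuum model of acetonitrile, 0.2 kcal/mol, is smaller than that of partner B, 15.1 kcal/mol. Against that distortion stands an electronic interaction energy of -7.6 kcal/mol between the two distorted partners at the transition state at B3LYP-D3(BJ)/ma-def2-SVP (with p functions on hydrogen) in a conductor-like polarizable continuum model of acetonitrile. The path closes with a reaction energy of -21.9 kcal/mol in electronic energy between the minima at the two ends of the path at B3LYP-D3(BJ)/ma-def2-SVP (with p functions on hydrogen) in a conductor-like polarizable continuum model of acetonitrile.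

I go back to the top of the climb and look at the electrons. Charges are IAO charges and bond orders are Wiberg bond orders in the IAO basis. The leaving atom Cl4 has a charge of -0.19 e on Cl4 at the reactant end of the path and a charge of -0.64 e on Cl4 at the transition state. Partner A has given up 0.20 e of charge at the transition state, and partner B has taken up 0.20 e of charge at the transition state.

One question remains: how far has each bond come? The computed values are an N8-C9 bond order of 0.23 at the transition state and a C9-Cl4 bond order of 0.43. N8-C9 stands at 25% of its change in bond order, and C9-Cl4 stands at 54% of its change in bond order. At the transition state, C9-Cl4 is further along than N8-C9. On average the two forming and breaking bonds stand at 39% of their change in bond order at the transition state. The blind forecast that the transition state would be central does not hold: the transition state is early. On the same geometries the more reliable ωB97M-V/def2-TZVP gives this step a barrier of 20.5 kcal/mol and a reaction energy of -14.5 kcal/mol.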